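In `c1coc([C:1]2=[CH:5][C@H:4]3O[C@@H:9]2[CH:6]=[CH:2]3)n1>>[CH:2]#[CH:6].c1coc(-[c:1]2[cH:9]o[cH:4][cH:5]2)n1`, how far along its path does the saddle point lie, and does this step go with its class?

Start with the bonds. Two have to break, C9-C6 and C4-C2, and no pair of atoms that stands apart in the reactant comes to be bonded. What is made is bond order: C9-C1 rises to a double bond, C5-C4 rises to a double bond, C2-C6 rises to a triple bond, and C1-C5 drops to a single bond. As drawn, from left to right, this step is a retro-Diels-Alder loss of an alkyne from a 7-oxanorbornadiene to a furan.

Now take the molecules one at a time. In the reactant, `[CH:2]1=[CH:6][C@H:9]2O[C@@H:4]1[CH:5]=[C:1]2c1ncco1`, the six carbons C1, C5, C4, C2, C6 and C9 make a six-membered ring, and one oxygen bridges C4 and C9. Each of these two bridgeheads carries that oxygen and one hydrogen. The six-membered ring has two double bonds as drawn, C1-C5 and C2-C6, one on each side of the bridge. The two breaking bonds join the bridgeheads to the C2-C6 unit, C9-C6 at one end and C4-C2 at the other.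

Loss of that unit gives `[CH:2]#[CH:6]`, the two-carbon alkyne, with one hydrogen on C2 and one on C6. What stays is `c1coc(-[c:1]2[cH:5][cH:4]o[cH:9]2)n1`, in which C1, C5, C4, C9 and the oxygen make the five-membered furan ring.

Next, look at what the reacting atoms bear. C2, C6 and C5 each carry one hydrogen. C1 carries none: it bears an oxazole ring, five-membered, attached through the carbon that stands between that ring's oxygen and nitrogen. The single bond from this ring to C1 is there in the reactant and in the furan product alike. C1 is bonded to the bridgehead C9, and the oxazole ring therefore stands next to C9, the atom that loses C9-C6. The other bridgehead, C4, has C5 between it and C1. The two breaking bonds are thus different as drawn: C9 has the substituted C1 as its neighbour, and C4 has the hydrogen-bearing C5. In the furan, C1 is bonded to no oxygen, with C9 and C5 on either side of it. The alkyne leaves with hydrogens alone, and the whole substituent stays on the furan.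

Those are the two ends of the path, and the saddle point lies somewhere between them.

At B3LYP-D3(BJ)/def2-SVP in the gas phase: electronic energies, counted from the minimum at the reactant end of the path; a bond's progress is the share made of its change in Wiberg bond order between the path's two ends. The step has a barrier of 37.2 kcal/mol and a reaction energy of +8.7 kcal/mol. The saddle point has C9-C6 at 2.06 Å (bond order 0.43) and C4-C2 at 2.26 Å (bond order 0.35). 60%: so far, on the mean, the two breaking bonds have come at the saddle point; over 90 steps of the class, computed alike, the median is 60%, and the middle eight tenths run from 59% to 62%: this step lies at that median. Of these steps the half with a reaction energy of +11.2 kcal/mol or under has its saddle points at a median of 60%, the other half at 61%: within a point of each other: in this class the two halves do not part; this step is of the less uphill half. Taken class by class, 87 classes computed alike: the classes' saddle points lie at a median of 27% in the third with the most downhill median reaction energies (-107.9 kcal/mol to -31.5 kcal/mol), 39% in the middle third, 51% in the third at the uphill end (-9.5 kcal/mol to +39.7 kcal/mol); this step's class, at +11.2 kcal/mol, belongs to the last third; for related steps textbooks know this direction, the more downhill the earlier the saddle point, as the Hammond postulate. A next step of this step's class has 2 points to allow for around the class's median: eight of ten or more of its steps keep within that.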